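`CC[C:5](/[CH:3]=[N:1]/C1CCCC1)=[N+:6]=[N-:2]`

N1-N2 is the one bond to make, and no bond has to be broken outright, in `CC[C:5](/[CH:3]=[N:1]/C1CCCC1)=[N+:6]=[N-:2]>>CC[c:5]1[cH:3][n:1](C2CCCC2)[n:2][n:6]1`.

The step drawn here, read from left to right, is a ring closure of an alpha-diazoimine to a 1,2,3-triazole.

In the reactant, C5 carries an ethyl group and the diazo group and is joined to C3 by a single bond. Within the diazo group, N6 is the middle nitrogen, with the formal positive charge, and N2 is the end nitrogen, with the formal negative charge. C3 carries one hydrogen and is double-bonded to the imine nitrogen N1, and N1 carries a cyclopentyl group. N1 and N2 are the two ends of this chain of five atoms. N1-N2 closes a five-membered ring of C5, C3, N1, N2 and N6, the triazole of the product, which has no formal charges. In that ring N1-C3 and C5-N6 drop to single bonds and C3-C5 gains double-bond character. N1 now bears the cyclopentyl group beside its two ring bonds, C3 its hydrogen and C5 its ethyl group.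

Electronic energies in the gas phase, barriers from the minimum at the reactant end of the path; both levels on geometries from B3LYP-D3(BJ)/def2-SVP.

At M06-2X/def2-TZVP this step's barrier is 10.9 kcal/mol, at ωB97M-V/def2-TZVP 8.7 kcal/mol: a move by -2.2 kcal/mol.

In its class the 39 steps computed alike have a median move of -2.2 kcal/mol; between -2.7 kcal/mol and -2.2 kcal/mol fall eight of ten moves: this step lies at the upper edge of that span.

For a next step computed alike expect the barrier at ωB97M-V/def2-TZVP within 0.5 kcal/mol of its barrier at M06-2X/def2-TZVP plus the class's median: for eight of ten or more of the counted steps the allowance was enough.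

This step's own barriers, 10.9 kcal/mol at M06-2X/def2-TZVP and 8.7 kcal/mol at ωB97M-V/def2-TZVP, differ by 2.2 kcal/mol; counting the median in, the sum is 8.7 kcal/mol, the distance 0.0 kcal/mol: within the allowance.

The 39 steps counted do not include this step.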